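The step to read is `COC(=O)c1ccc([C:8](=[O:4])/[CH:2]=[C:6](/C)[O:9][CH:5]=O)cc1>>COC(=O)c1ccc(/[C:8]([O:4][CH:5]=O)=[CH:2]/[C:6](C)=[O:9])cc1`. On the left, C8 bears the aryl ring with its methyl ester group and is double-bonded to O4. C2 joins C8 to C6, and C6 bears a methyl group and O9. O9 carries the formyl group, whose carbon is C5. On the right, C5 is bonded to O4, and C6 is a methyl ketone carbon. As drawn, O4-C5 forms and O9-C5 breaks in the same step, C8-C2 and C6-O9 each rise to a double bond, and O4-C8 and C2-C6 each drop to a single bond. As drawn, from left to right, this step is a 1,5-shift of an acyl group between the two oxygens of an enol ester of a 1,3-dicarbonyl compound.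

The forecaster pictured O4 attacking C5 in a cyclic transition state. It reasoned that both oxygens would be held in place. The forecaster thought the small formyl carbon would be strongly electrophilic. It judged that the entropic cost would be low. The forecaster assumed that bonding at C5 would be only partly developed at the top. For the two ends of the step, the forecaster expected a close balance. It reasoned that the reactant would keep a ketone conjugated with the aryl ring. The product would instead have styrene-like conjugation and a methyl ketone conjugated with the alkene. The forecaster argued that the ester-bearing ring would gain slightly more from the adjacent ketone than from the enol donor. It concluded that the product should lie slightly above the reactant.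

What follows is electronic energy at ωB97M-V/def2-TZVP on geometries from B3LYP-D3(BJ)/def2-SVP in the gas phase wherever nothing else is named, with each barrier counted from the reactant at its lowest located minimum. The climb to the saddle point is a barrier in electronic energy above the reactant at its lowest located minimum at ωB97M-V/def2-TZVP//B3LYP-D3(BJ)/def2-SVP in the gas phase that comes to 11.7 kcal/mol. The blind forecast of 27.0 kcal/mol for the barrier in electronic energy above the reactant at its lowest located minimum at ωB97M-V/def2-TZVP//B3LYP-D3(BJ)/def2-SVP in the gas phase was 15.3 kcal/mol too high. With zero-point energy included, the calculation gives a barrier in electronic energy with zero-point energy above the reactant at its lowest located minimum at ωB97M-V/def2-TZVP//B3LYP-D3(BJ)/def2-SVP in the gas phase that comes to 11.4 kcal/mol. The enthalpy of activation is the enthalpy of the saddle point minus that of the reactant, with zero-point and thermal energy counted in. For this quantity the step has a barrier in enthalpy above the reactant at its lowest located minimum at ωB97M-V/def2-TZVP//B3LYP-D3(BJ)/def2-SVP in the gas phase that comes to 10.8 kcal/mol. The harmonic treatment yields a barrier in free energy (harmonic, 1 atm) above the reactant at its lowest located minimum at ωB97M-V/def2-TZVP//B3LYP-D3(BJ)/def2-SVP in the gas phase that comes to 12.7 kcal/mol. The low-mode treatment yields a barrier in free energy (low modes after Grimme, 1 atm) above the reactant at its lowest located minimum at ωB97M-V/def2-TZVP//B3LYP-D3(BJ)/def2-SVP in the gas phase that comes to 12.2 kcal/mol. The other standard state brings a barrier in free energy (harmonic, 1 M) above the reactant at its lowest located minimum at ωB97M-V/def2-TZVP//B3LYP-D3(BJ)/def2-SVP in the gas phase that comes to 12.7 kcal/mol and a barrier in free energy (low modes after Grimme, 1 M) above the reactant at its lowest located minimum at ωB97M-V/def2-TZVP//B3LYP-D3(BJ)/def2-SVP in the gas phase that comes to 12.2 kcal/mol.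

The path ends at a reaction energy in electronic energy between the minima at the two ends of the path at ωB97M-V/def2-TZVP//B3LYP-D3(BJ)/def2-SVP in the gas phase that comes to 0.4 kcal/mol. The same path has a reaction energy in electronic energy between the minima at the two ends of the path at B3LYP-D3(BJ)/def2-SVP in the gas phase that comes to 0.1 kcal/mol. The two sides show a reaction energy in electronic energy between the separate, relaxed molecules of the two sides at ωB97M-V/def2-TZVP//B3LYP-D3(BJ)/def2-SVP in the gas phase that comes to 0.4 kcal/mol. The blind forecast of 1.5 kcal/mol for the reaction energy in electronic energy between the separate, relaxed molecules of the two sides at ωB97M-V/def2-TZVP//B3LYP-D3(BJ)/def2-SVP in the gas phase was 1.1 kcal/mol too high, which counts as a hit.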